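`C[C@H:8]1[CH:7]=[C:5](c2ccco2)[CH2:4][N:9]=[N:6]1`

A methyl group and one hydrogen stand on C8 of `C[C@H:8]1[CH:7]=[C:5](c2ccco2)[CH2:4][N:9]=[N:6]1`, and a furyl group, joined through the ring carbon next to its oxygen, stands on C5. C7 carries one hydrogen, C4 is a methylene carbon with two hydrogens, and the nitrogens N6 and N9 carry no hydrogen and no group.

What does the step do as drawn? The reaction is `C[C@H:8]1[CH:7]=[C:5](c2ccco2)[CH2:4][N:9]=[N:6]1>>C/[CH:8]=[CH:7]/[C:5](c1ccco1)=[CH2:4].[N:9]#[N:6]`.

As drawn, from left to right, this step is a retro-Diels-Alder loss of dinitrogen from a 3,6-dihydropyridazine to a diene.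

What holds the reactant's ring shut? The six-membered ring runs through C8, C7, C5, C4, N9 and N6. It has one double bond between carbons, C7-C5, and one between nitrogens, N9-N6. C8 is bonded to N6 and C4 to N9, and these two carbon-nitrogen bonds are the links between the nitrogen pair and the carbon chain. C8 is a stereocentre as drawn.

Which bonds change? Two bonds break: C8-N6 and C4-N9. No new bond joins atoms that were apart, and the other changes lie in bonds already present. C8-C7 rises to a double bond, C5-C4 rises to a double bond, and C7-C5 drops to a single bond. N9-N6, a double bond in the ring, is a triple bond in the dinitrogen that leaves.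

What is new in the products? The step delivers the open-chain diene `[CH2:4]=[C:5](/[CH:7]=[CH:8]/C)c1ccco1` and `N#N`. The stereocentre at C8 is gone: that carbon now bears its methyl group on a double bond drawn E. C4 is a methylene end, and the furyl group stands on an inner carbon of the diene. The furan ring and the methyl group hold no changed bond.

Electronic energies in the gas phase, barriers from the reactant at its lowest located minimum; both levels on geometries from B3LYP-D3(BJ)/def2-SVP.

-1.3 kcal/mol: by so much this step's barrier moves from B3LYP-D3(BJ)/def2-SVP, 9.9 kcal/mol, to B3LYP-D3(BJ)/def2-TZVP, 8.6 kcal/mol. That move has a median of -1.7 kcal/mol in its class (326 steps computed alike) and runs from -2.0 kcal/mol to -1.2 kcal/mol in eight of ten: this step lies inside that span. For a next step of this class computed alike: add the class's median to the barrier at B3LYP-D3(BJ)/def2-SVP and allow for 0.5 kcal/mol: so near the sum came to the barrier at B3LYP-D3(BJ)/def2-TZVP in eight of ten or more of these steps. Held against this step: the sum, 8.2 kcal/mol, lies 0.4 kcal/mol from the barrier at B3LYP-D3(BJ)/def2-TZVP, 8.6 kcal/mol: inside the allowance.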